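Each of the two molecules, `Brc1ccc([C@@H:4]2[CH:9]=[CH:2][S:7]2)cc1` and `C[C@@H:4]1[CH:9]=[CH:2][S:7]1`, is a four-membered ring holding one sulfur atom and one carbon-carbon double bond. The one group that differs stands on C4: a 4-bromophenyl group in one member, a methyl group in the other. In both, S7-C4 breaks and the ring opens, as `Brc1ccc([C@@H:4]2[CH:9]=[CH:2][S:7]2)cc1>>Brc1ccc(/[CH:4]=[CH:9]/[CH:2]=[S:7])cc1` shows for the 4-bromophenyl member. In the product, S7-C2 rises to a double bond, C9-C4 rises to a double bond and C2-C9 drops to a single bond. The varied group therefore stands directly on an atom of the bond that breaks.

What has to be known? How high is each barrier? How far has the breaking bond come at each transition state? Where does each step end?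

Heights mean little until their terms are fixed: the level is ωB97M-V/def2-TZVP//B3LYP-D3(BJ)/def2-SVP in the gas phase and the energies are given in electronic energy, unless something else is named; a barrier is counted from the reactant at its lowest located minimum. In the calculation, from the 4-bromophenyl member to the methyl member the barrier in electronic energy above the reactant at its lowest located minimum at ωB97M-V/def2-TZVP//B3LYP-D3(BJ)/def2-SVP in the gas phase goes up by 4.2 kcal/mol, from 22.3 kcal/mol to 26.5 kcal/mol.

A barrier alone does not describe the structure at its top. The group stands on C4. The next bond to ask about is S7-C4. Progress needs a yardstick: bond orders are Wiberg bond orders in the IAO basis, at B3LYP-D3(BJ)/def2-SVP. How far has this bond gone in each member? The computed bond orders settle it one member at a time: S7-C4 stands at 51% of its change in bond order at the transition state of the 4-bromophenyl member. For the other member, S7-C4 stands at 47% of its change in bond order at the transition state of the methyl member. Placing the two shares beside each other, the share of its change in bond order that S7-C4 has made at the transition state of the 4-bromophenyl member, 51%, and that at the transition state of the methyl member, 47%, are about the same. And where on the path does each saddle point stand? The transition state is central in both members.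

Where does each step end once the ring is open? By the calculation, the reaction energy in electronic energy between the separate, relaxed molecules of the two sides at ωB97M-V/def2-TZVP//B3LYP-D3(BJ)/def2-SVP in the gas phase for the 4-bromophenyl member, -6.7 kcal/mol, is lower than that for the methyl member, -5.1 kcal/mol.

One question remains: how far does the pair depend on the level of calculation? The barrier in electronic energy above the reactant at its lowest located minimum at B3LYP-D3(BJ)/def2-SVP in the gas phase for the methyl member, 20.8 kcal/mol, is higher than that for the 4-bromophenyl member, 14.5 kcal/mol.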